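Which bonds between the labelled atoms have to be made and broken in the step `Fc1cc(F)cc([C@:1]23O[C@H:2]([CH:5]=[CH:8]2)[C:6](C(F)(F)F)=[C:9]3C(F)(F)F)c1>>Fc1cc(F)cc(-[c:1]2o[cH:2][c:6](C(F)(F)F)[c:9]2C(F)(F)F)c1.[CH:8]#[CH:5]`, and what does each reacting atom bear on either side of it?

The step drawn here, read from left to right, is a retro-Diels-Alder loss of an alkyne from a 7-oxanorbornadiene to a furan.

C1-C8 and C2-C5 break, and no new pair of atoms is joined by a bond: the other four changes are changes of order within bonds already present. C1-C9 rises to a double bond, C6-C2 rises to a double bond, C9-C6 drops to a single bond, and C5-C8 rises from a double to a triple bond.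

The reactant is a bicycle of seven skeleton atoms with C1 and C2 as its bridgeheads. Three bridges link them: a lone oxygen atom, the two-carbon unit of C8 and C5 joined by a double bond, and the two-carbon unit of C9 and C6 joined by a second double bond. C1 bears an aryl group, a phenyl ring with fluorine atoms at both meta positions, and is also bonded to the oxygen, C8 and C9. C2 bears one hydrogen and is also bonded to the oxygen, C5 and C6. C5 and C8 each bear one hydrogen. C6 and C9 each bear a trifluoromethyl group. The bonds from C1 and C2 to the oxygen stay.

New on the product side are a five-membered furan ring of the oxygen, C1, C9, C6 and C2, in which C1 keeps the aryl group, C2 its hydrogen, and C6 and C9 their trifluoromethyl groups, and a molecule of acetylene made of C5 and C8, each with its one hydrogen.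

Electronic energies in the gas phase, barriers from the reactant at its lowest located minimum; both levels on geometries from B3LYP-D3(BJ)/def2-SVP.

-1.1 kcal/mol: by so much this step's barrier moves from B3LYP-D3(BJ)/def2-SVP, 34.2 kcal/mol, to B3LYP-D3(BJ)/def2-TZVP, 33.1 kcal/mol.

In its class, 153 steps computed alike, the same change comes to -1.6 kcal/mol in the median and to between -2.4 kcal/mol and -1.2 kcal/mol in eight of ten: this step lies over the upper end of that span.

For a next step of this class computed alike: add the class's median to the barrier at B3LYP-D3(BJ)/def2-SVP and allow for 0.8 kcal/mol: so near the sum came to the barrier at B3LYP-D3(BJ)/def2-TZVP in eight of ten or more of these steps.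

For this step too the sum came within the allowance: 32.6 kcal/mol, 0.5 kcal/mol from its barrier at B3LYP-D3(BJ)/def2-TZVP.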